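`C/[CH:6]=[CH:2]/[CH2:3][O:1]/[CH:5]=[CH:9]/CC#N`

Six atoms carry every change of this step: O1, C3, C2, C6, C9 and C5. In the reactant `C/[CH:6]=[CH:2]/[CH2:3][O:1]/[CH:5]=[CH:9]/CC#N` they stand in an open chain. O1 links the methylene carbon C3 of a butenyl group to the vinyl carbon C5. C3 is followed by C2 and C6, which share a double bond, and C6 bears a methyl group. On the other side of O1, C5 shares a double bond with C9, and C9 bears the chain that ends in the cyano group. The two ends of the chain, C6 and C9, are joined by no bond in the reactant. In the product `C[C@H:6]([CH:2]=[CH2:3])[C@@H:9](CC#N)[CH:5]=[O:1]` they are joined. C9-C6 forms and O1-C3 breaks in the same step. C5-O1 rises to a double bond, which gives the aldehyde group, and C3-C2 rises to a double bond, which gives the vinyl end. C9-C5 drops to a single bond, and C2-C6 drops to a single bond. Both C6 and C9 become stereocentres. At the saddle point the reacting atoms form a ring of six atoms in the boat shape.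

How high does this saddle point lie, and what does the number depend on? A convention comes before any energy: the level is B3LYP-D3(BJ)/def2-SVP in the gas phase and the energies are given in electronic energy, unless something else is named; a barrier is counted from the reactant at its lowest located minimum. For the step as optimised, the calculation finds a barrier of 30.1 kcal/mol in electronic energy above the reactant at its lowest located minimum at B3LYP-D3(BJ)/def2-SVP in the gas phase. On the product side stands a -14.6 kcal/mol reaction energy in electronic energy between the separate, relaxed molecules of the two sides at B3LYP-D3(BJ)/def2-SVP in the gas phase.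

What do other levels give as single points on the structures optimised at the geometry's own level? With the Minnesota method, going from B3LYP-D3(BJ)/def2-SVP to M06-2X/6-311+G(d,p)//B3LYP-D3(BJ)/def2-SVP, in electronic energy in the gas phase, raises the barrier, counted from the reactant at its lowest located minimum, by 7.1 kcal/mol. The result is a barrier of 37.2 kcal/mol in electronic energy above the reactant at its lowest located minimum at M06-2X/6-311+G(d,p)//B3LYP-D3(BJ)/def2-SVP in the gas phase, and with it comes a -15.3 kcal/mol reaction energy in electronic energy between the separate, relaxed molecules of the two sides at M06-2X/6-311+G(d,p)//B3LYP-D3(BJ)/def2-SVP in the gas phase.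

Next comes a range-separated method with the same basis set: going from B3LYP-D3(BJ)/def2-SVP to ωB97X-D/6-311+G(d,p)//B3LYP-D3(BJ)/def2-SVP, in electronic energy in the gas phase, raises the barrier, counted from the reactant at its lowest located minimum, by 5.1 kcal/mol. This corresponds to a barrier of 35.2 kcal/mol in electronic energy above the reactant at its lowest located minimum at ωB97X-D/6-311+G(d,p)//B3LYP-D3(BJ)/def2-SVP in the gas phase. The computed balance of the step is a -17.2 kcal/mol reaction energy in electronic energy between the separate, relaxed molecules of the two sides at ωB97X-D/6-311+G(d,p)//B3LYP-D3(BJ)/def2-SVP in the gas phase.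

The same method with another basis set closes the series: going from B3LYP-D3(BJ)/def2-SVP to ωB97X-D/def2-TZVP//B3LYP-D3(BJ)/def2-SVP, in electronic energy in the gas phase, raises the barrier, counted from the reactant at its lowest located minimum, by 6.4 kcal/mol. Here the single points yield a barrier of 36.5 kcal/mol in electronic energy above the reactant at its lowest located minimum at ωB97X-D/def2-TZVP//B3LYP-D3(BJ)/def2-SVP in the gas phase. The two sides of the step are separated by a -15.5 kcal/mol reaction energy in electronic energy between the separate, relaxed molecules of the two sides at ωB97X-D/def2-TZVP//B3LYP-D3(BJ)/def2-SVP in the gas phase.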